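The two reactants differ in one group. In `C/[CH:4]=[C:5](/N)[C:8](=[O:1])[OH:3]` the alkene carbon C4 bears a hydrogen; in `C/[C:4](O)=[C:5](/N)[C:8](=[O:1])[OH:3]` the same carbon bears a hydroxy group. The methyl group on C4, the amino group on C5 and the carboxylic acid at C8 are common to the two.

What happens in the step can be read off the labelled reaction of the hydrogen member, `C/[CH:4]=[C:5](/N)[C:8](=[O:1])[OH:3]>>C[CH:4]([OH:3])[C:5](N)=[C:8]=[O:1]`. The hydroxyl oxygen O3 of the acid leaves C8 and ends up on C4. C4-O3 forms and C8-O3 breaks. The atoms C4, C5, C8 and O3 make up a ring of four at the transition state. What remains at C8 is a ketene, and C4 becomes a saturated carbon that carries O3. The varied group stands on C4 itself, an atom that receives a new bond.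

How high is the climb for such a shift of oxygen across a ring of four, and what does the hydroxy group on C4 do to it? On the convention for the energies, barriers are counted from the minimum at the reactant end of the path; unless something else is named they are given in electronic energy, in the gas phase, at ωB97M-V/def2-TZVP//B3LYP-D3(BJ)/def2-SVP. The calculation finds that going from the hydrogen member to the hydroxy member lowers the barrier in electronic energy above the minimum at the reactant end of the path at ωB97M-V/def2-TZVP//B3LYP-D3(BJ)/def2-SVP in the gas phase by 11.3 kcal/mol, from 70.8 kcal/mol to 59.5 kcal/mol.

Where does the step end in each case? According to the calculation, the reaction energy in electronic energy between the minima at the two ends of the path at ωB97M-V/def2-TZVP//B3LYP-D3(BJ)/def2-SVP in the gas phase for the hydrogen member, 31.8 kcal/mol, and that for the hydroxy member, 32.8 kcal/mol, are about the same.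

Now the two transition states. The change was made at C4. The new bond to that carbon is the natural place to begin, and the calculation finds that the two members are about the same in the C4-O3 distance and the charge on C8, all at the transition state.

What of the bond that O3 gives up at the other side of the ring? For this one the calculation gives a difference: C8-O3 at the transition state of the hydroxy member, 1.66 Å, is longer than that bond at the transition state of the hydrogen member, 1.62 Å.

How do the two bonds to O3 stand to each other within each member? In the calculated geometries C8-O3 at the transition state of the hydrogen member, 1.62 Å, is shorter than C4-O3, 1.86 Å, and C8-O3 at the transition state of the hydroxy member, 1.66 Å, is shorter than C4-O3, 1.83 Å. As for the place of the saddle point along the path, the transition state is central in both members.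

What charge sits on the carbon that takes up the oxygen? A word on the definitions comes in at this point: bond orders are Wiberg bond orders in the IAO basis and charges are IAO charges, at B3LYP-D3(BJ)/def2-SVP. At C4, the atom that bears the varied group, the calculation finds that the charge on C4 at the transition state of the hydroxy member, 0.42 e, is more positive than that at the transition state of the hydrogen member, 0.13 e.

And what charge does the migrating oxygen carry while it is held between the two carbons? For O3 the calculation finds that the charge on O3 at the transition state of the hydroxy member, -0.50 e, is more negative than that at the transition state of the hydrogen member, -0.47 e.

What do the barriers look like at the level of the geometries themselves? There the calculation gives a 71.5 kcal/mol barrier in electronic energy above the minimum at the reactant end of the path at B3LYP-D3(BJ)/def2-SVP in the gas phase for the hydrogen member, and it gives a 61.7 kcal/mol barrier in electronic energy above the minimum at the reactant end of the path at B3LYP-D3(BJ)/def2-SVP in the gas phase for the hydroxy member.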